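`C[C:6](=[C:3]=N)[CH:2]=[CH2:9].O=[CH2:8]`

The forecaster pictured a group transfer of the ene type at first sight of the structures. Here is what the drawing fixes. The reacting atoms C3, C6, C2, C9, H8 and C8 form a ring of six atoms. C3-C8 forms, C9-H8 forms and C8-H8 breaks. Around the ring, C3-C6 drops to a single bond, C6-C2 rises to a double bond and C9-C2 drops to a single bond. Partner A is `[CH2:8]=O`, which bears H8 and C8, and partner B is `[CH2:9]=[CH:2][C:6](C)=[C:3]=N`, which bears C2, C3, C6 and C9.

Now the reasoning from the structures alone. The forecaster reasoned that partner A would give up a formyl hydrogen. It argued that this transfer would be demanding because no adjacent pi system would activate that carbon-hydrogen bond. The forecaster guessed a barrier by weighing this hard transfer against the reactive cumulene. The forecaster reasoned that the central cumulene carbon C3 would be electrophilic and would tend toward a trigonal shape. C3-C8 was expected to be fairly advanced at the transition state. The forecaster reasoned that the step would release the weak cumulene pi bond and gain conjugation, so it would be exothermic. That should pull the hydrogen transfer toward the reactant side. H8 was expected to sit roughly midway, slightly nearer C8 than C9. The forecaster judged the transition state central overall, with the advanced C3-C8 weighed against that pull.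

Now the calculation. Along the path the bonds change in one stage, and the saddle point carries a single imaginary frequency of 1104i cm-1. Two orbitals to note for the pair: the HOMO of partner B at -5.6 eV at B3LYP-D3(BJ)/def2-SVP and the LUMO of partner A at -1.3 eV at B3LYP-D3(BJ)/def2-SVP. The gap from the HOMO of partner B to the LUMO of partner A at B3LYP-D3(BJ)/def2-SVP, 4.3 eV, is smaller than the gap from the HOMO of partner A to the LUMO of partner B at B3LYP-D3(BJ)/def2-SVP, 6.9 eV.

Energies next, with the convention for these notes: energies are given in electronic energy at M06-2X/def2-TZVP//B3LYP-D3(BJ)/def2-SVP in the gas phase, unless something else is named, and a barrier is counted from the separated molecules. Where does the energy go? The electronic distortion energy of partner B at B3LYP-D3(BJ)/def2-SVP in the gas phase, 34.5 kcal/mol, is larger than that of partner A, 13.2 kcal/mol. Against that bill stands an electronic interaction energy of -17.3 kcal/mol between the two distorted partners at the transition state at B3LYP-D3(BJ)/def2-SVP in the gas phase. The 13.2 kcal/mol of electronic energy to distort partner A, the 34.5 kcal/mol of electronic energy to distort partner B and the electronic interaction energy of -17.3 kcal/mol between them add up to the barrier of 30.4 kcal/mol in electronic energy above the separated molecules at B3LYP-D3(BJ)/def2-SVP in the gas phase. For these notes the barrier is a barrier of 38.4 kcal/mol in electronic energy above the separated molecules at M06-2X/def2-TZVP//B3LYP-D3(BJ)/def2-SVP in the gas phase. The blind forecast of 27.0 kcal/mol for the barrier in electronic energy above the separated molecules at M06-2X/def2-TZVP//B3LYP-D3(BJ)/def2-SVP in the gas phase came out 11.4 kcal/mol too low.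

Now the hydrogen in flight, beginning with the bond it leaves. The optimised structures have C8-H8 measuring 1.12 Å at the reactant end of the path and C8-H8 measuring 1.29 Å at the transition state. The forecast of 1.35 Å for C8-H8 came out 0.06 Å too long, which counts as a hit. The receiving bond has two computed values as well: C9-H8 measuring 1.10 Å at the product end of the path and C9-H8 measuring 1.53 Å at the transition state. The forecast of 1.45 Å for C9-H8 came out 0.08 Å too short, which counts as a hit. For the carbon-carbon bond, the path gives C3-C8 measuring 2.05 Å and C3-C8 measuring 1.51 Å at the product end of the path.

What moves across the barrier? Of the stretching of the three forming and breaking bonds in the imaginary mode, C9-H8 makes up 53%. For the leaving bond, of the stretching of the three forming and breaking bonds in the imaginary mode, C8-H8 makes up 43%. For the carbon-carbon bond, of the stretching of the three forming and breaking bonds in the imaginary mode, C3-C8 makes up 4%.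

How far have the bonds come? A note on terms first: bond orders are Wiberg bond orders in the IAO basis and charges are IAO charges, at B3LYP-D3(BJ)/def2-SVP. The three bonds that form or break show a bond order of 0.33 for C9-H8 at the transition state, a bond order of 0.35 for C3-C8 and a bond order of 0.56 for C8-H8. Around the ring, the saddle point has a bond order of 1.31 for C3-C6, a bond order of 1.41 for C6-C2 and a bond order of 1.42 for C9-C2. C9-H8, C3-C8 and C8-H8 are about equally far along at the transition state. In numbers, the three forming and breaking bonds have made 37% of their change in bond order on average at the transition state. The blind forecast that the transition state would be central does not hold: the transition state is early.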